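`CO[C:7]1=[CH:11][C@@H:8]2[CH:9]=[CH:5][C@@:3]1(C)[O:6][C:2]2=O>>CO[c:7]1[c:3](C)[cH:5][cH:9][cH:8][cH:11]1.O=[C:2]=[O:6]`

`CO[C:7]1=[CH:11][C@H:8]2[C:2](=O)[O:6][C@:3]1(C(F)(F)F)[CH:5]=[CH:9]2>>O=[C:2]=[O:6].CO[c:7]1[c:3](C(F)(F)F)[cH:5][cH:9][cH:8][cH:11]1`

Read from left to right, both reactions drawn here are of one class: each is a retro-Diels-Alder loss of carbon dioxide from the bicyclic adduct of a 2-pyrone and an alkyne.

The two structures differ in a single group: the methyl member carries a methyl group on C3, and the trifluoromethyl member carries a trifluoromethyl group there. Each reactant is a bicyclic lactone with C3 and C8 as its bridgeheads. Three bridges of two atoms each join these bridgeheads. One is C5 and C9, linked by a double bond. Another is C7 and C11, also linked by a double bond, with a methoxy group on C7. The third is the lactone bridge of O6 and C2, where C2 bears the carbonyl oxygen. In both members two bonds break, C8-C2 and C3-O6, and no new bond forms between separate atoms. The varied group stands directly on C3, an atom at which one of the two breaking bonds ends, and it stays attached to C3 throughout the drawn reaction. C2, O6 and the carbonyl oxygen leave as carbon dioxide, in which O6-C2 rises to a double bond. The six carbons C3, C5, C9, C8, C11 and C7 remain as a benzene ring. On that ring the methoxy group on C7 and the varied group on C3 occupy neighbouring positions.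

The level B3LYP-D3(BJ)/def2-SVP and the gas phase apply to every barrier here; no structure is optimised anew for the other kind of energy: geometries and harmonic frequencies are those of B3LYP-D3(BJ)/def2-SVP; gaps of 1.0 kcal/mol or less are left uncalled; a barrier means, for both members, the height above the reactant at its lowest located minimum; a zero-point-corrected energy holds the electronic energy and the zero-point energy of the harmonic vibrations.

In electronic energy the calculation gives 13.7 kcal/mol for the methyl member and 17.2 kcal/mol for the trifluoromethyl member, a gap of 3.5 kcal/mol with the methyl member as the lower.

In the zero-point-corrected energy one finds a barrier of 12.0 kcal/mol for the methyl member and of 15.6 kcal/mol for the trifluoromethyl member; the methyl member's is the lower by 3.6 kcal/mol.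

The change from electronic energy to the zero-point-corrected energy moves the methyl member's barrier by -1.7 kcal/mol and the trifluoromethyl member's by -1.6 kcal/mol; the gap, the trifluoromethyl member's barrier less the methyl member's, goes from +3.5 kcal/mol to +3.6 kcal/mol: a move of 0.1 kcal/mol.

Across 329 counted pairs of 247 reactions in this class, the median size of a barrier's move is 1.7 kcal/mol, that of a gap's move 0.1 kcal/mol; 0.2 kcal/mol or less is the move of eight gaps in ten; of the 129 pairs whose gap is called in electronic energy, the order in the zero-point-corrected energy is the same in 123, the reverse in none and too close to call in 6; the class's count takes in this pair too.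

If a further pair of this class is in question, the gap in the zero-point-corrected energy is usually found within 0.2 kcal/mol of the gap in electronic energy; a single barrier is another matter: its median move, 1.7 kcal/mol, is at least twice the gap's, 0.1 kcal/mol; these numbers leave aside how near the harmonic treatment comes to the truth.

This pair's gap moves by 0.1 kcal/mol, within the allowance of 0.2 kcal/mol; the order of the two holds, with the methyl member the lower in electronic energy as in the zero-point-corrected energy.

How often such an estimate holds was counted on some computed cases of the class; for further cases it may hold less often.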